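Student: In this step between a bromofuran and a nitroalkene, which bonds change, and what margin do I keep on a further step of the same kind?

Tutor: Let us begin with the groups at the reacting atoms, as the reaction draws them: `Br[c:3]1[cH:2][cH:4]o[cH:6]1.O=[N+]([O-])/[CH:9]=[CH:7]/C(F)(F)F>>O=[N+]([O-])[C@H:9]1[C@H:4]2O[C@H:6]([C:3](Br)=[CH:2]2)[C@@H:7]1C(F)(F)F`. As drawn, from left to right, this step is a Diels-Alder reaction.

The left side holds two molecules. One is the bromofuran, `Br[c:3]1[cH:2][cH:4]o[cH:6]1`, a five-membered ring of C3, C2, C4, C6 and one oxygen. That oxygen is bonded to C4 and to C6, the two ends of the diene, and each of these ends carries one hydrogen. Bromine sits on C3, the neighbour of C6. The neighbour of C4 is C2, which carries a hydrogen. The two ends of the diene therefore differ in what stands next to them.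

The other molecule is the nitroalkene, `O=[N+]([O-])/[CH:9]=[CH:7]/C(F)(F)F`. Its two reacting carbons each carry one hydrogen; the nitro group sits on C9 and the trifluoromethyl group on C7.

The right side holds one molecule, `O=[N+]([O-])[C@H:9]1[C@H:4]2O[C@H:6]([C:3](Br)=[CH:2]2)[C@@H:7]1C(F)(F)F`. On this side C4-C9 forms, joining a ring carbon beside oxygen to the carbon with the nitro group. C6-C7 forms as well, joining the ring carbon beside oxygen and next to C3 to the carbon with the trifluoromethyl group. The double bonds of the left side are gone: C4-C2, C3-C6 and C9-C7 each drops to a single bond. C2-C3 rises to a double bond, with bromine on C3 and hydrogen on C2. A ring of six carbons has closed, C4, C2, C3, C6, C7 and C9, and the oxygen bridges C4 and C6.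

The comparison is of electronic energies in the gas phase; a reaction energy is the difference between the separate, relaxed molecules of the two sides; both levels are run on one set of geometries, from B3LYP-D3(BJ)/def2-SVP. This step's reaction energy is -18.4 kcal/mol at B3LYP-D3(BJ)/def2-SVP and -11.9 kcal/mol at B3LYP-D3(BJ)/def2-TZVP; the shift is +6.5 kcal/mol. In this class, with 4,069 steps counted, the median shift is +7.6 kcal/mol and eight of ten fall between +5.0 kcal/mol and +8.9 kcal/mol; this step is among those counted and lies inside that span. For a further step in this class, add 7.6 kcal/mol to the value at B3LYP-D3(BJ)/def2-SVP, and the result estimates its reaction energy at B3LYP-D3(BJ)/def2-TZVP, give or take 2.6 kcal/mol, as far as that span reaches from the median; such a margin covers the move from one level to the other and says nothing of the error left at the second. On this step: -18.4 kcal/mol plus 7.6 kcal/mol gives -10.8 kcal/mol; the calculation at B3LYP-D3(BJ)/def2-TZVP has -11.9 kcal/mol; the difference, 1.1 kcal/mol, is inside the margin. With the geometries unchanged, a better level, ωB97M-V/def2-TZVP, gives this step a reaction energy of -21.7 kcal/mol.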